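In the drawing `C[C@H:7]([C:3]#[CH:5])[OH:4]>>C[CH:7]=[C:3]=[CH:5][OH:4]`, O4 sits on C7, a marked stereocentre that also bears a methyl group and one hydrogen, and the fourth bond of C7 runs to C3, the inner carbon of a terminal alkyne. The steps of one class all share one pattern of changing bonds between the same elements; in this step a carbon-oxygen bond forms, a carbon-oxygen bond breaks, a carbon-carbon single bond becomes a double bond and a carbon-carbon triple bond becomes a double bond; the members are steps that start from one molecule, taken from two public data sets and computed anew. Of a structure only the changing bonds, and which of them have an atom in common, decide on membership; 8 non-hydrogen atoms is the largest member's size. The starting material is a small secondary propargylic alcohol. C5 is the end carbon of the alkyne and bears one hydrogen, while C3 bears none and stands between C7 and C5. Along the chain, C7 and C3 lie between O4 and C5. All the reacting atoms belong to one molecule, and the drawing shows no outside reagent. O4-C5 forms, joining the hydroxyl oxygen to the end carbon of the alkyne. C7-O4 breaks, which takes the hydroxyl group off the carbon that bears the methyl group. C3-C5 drops from a triple bond to a double bond, and C7-C3 rises to a double bond. At the saddle point the reacting atoms form a ring of four atoms. The product is an allene: C3 now has two double bonds, C5 bears the hydroxyl group, and C7 has lost its stereo mark. B3LYP-D3(BJ)/def2-SVP, gas phase, for energies, geometries and harmonic frequencies alike; in this class one molecule passes through the saddle point, and both barriers count from the minimum at the reactant end of the path. No vibration is ever at rest; what all of them keep at absolute zero is the zero-point energy, and its change enters the barrier. In electronic energy the barrier is 65.8 kcal/mol, with zero-point energy 64.2 kcal/mol: this step's correction comes to -1.6 kcal/mol. In the 33 steps counted for this class the median correction is -1.7 kcal/mol, four in five from -2.1 kcal/mol to -1.5 kcal/mol; this step's correction lies inside that range. An estimate for a further step of the class: its electronic barrier with 1.7 kcal/mol taken off, give or take 0.4 kcal/mol; at least four counted steps in five bear that out. What the median correction gives here, 64.1 kcal/mol, misses the computed 64.2 kcal/mol by 0.1 kcal/mol: inside the margin.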